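`COC[C@@H:2]1[C:9](=O)[C:1](OC)=[C:6]1OC`

Let us start with what sits where on the board. The ring of the reactant has four members, all of them carbon. One ring carbon, C9, carries the carbonyl oxygen. Next to it stands the saturated carbon C2, which bears a hydrogen and a methoxymethyl group. On the other side of C9 stands C1, and C1 is joined by the ring double bond to C6, which is bonded back to C2. Each of these two alkene carbons carries a methoxy group.

Here is the step as drawn: `COC[C@@H:2]1[C:9](=O)[C:1](OC)=[C:6]1OC>>COC/[CH:2]=[C:6](\OC)[C:1](OC)=[C:9]=O`

The step drawn here, read from left to right, is an electrocyclic ring opening of a cyclobutenone to a vinylketene.

Let us read the arrow bond by bond. C9-C2 breaks, and it is the only bond that is lost. C9-C1 rises to a double bond. C6-C2 rises to a double bond. C1-C6 drops to a single bond. On the right of the arrow the ring is gone. C9 is now the central carbon of a ketene, bonded only to its oxygen and to C1. The methoxymethyl group sits on C2, at one end of the new double bond, and the two methoxy groups stay on C1 and C6.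

What would one expect from these structures alone? The forecaster pictured one concerted twist in which C2 and C9 would rotate in the same sense as their bond stretched. It expected a single transition state and a smooth run to the open ketene with no intermediate or second phase. At the top the forecaster expected C9-C2 to be stretched to roughly its half-broken length and the rotation to be about half complete. That would be a central geometry. The forecaster reasoned that the lone pair of the methoxy group on C6 should ease the growing electron deficiency at C2. It also reasoned that the methoxy group on C1 should stabilise the growing ketene character at C1 and C9, which is mistaken, since an alkoxy group on a ketene destabilises it. On the forecaster's reasoning, both groups should bring the barrier somewhat below that of the bare ring.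

Now we follow the path from the reactant end. Unless something else is named, an energy here is an electronic energy at B3LYP-D3(BJ)/def2-SVP in the gas phase, and a barrier is counted from the minimum at the reactant end of the path. Charges are IAO charges and bond orders are Wiberg bond orders in the IAO basis. The bond to watch is C9-C2, the one that breaks. At 26% of the stretch of the path in which the bonds change the electronic energy at B3LYP-D3(BJ)/def2-SVP in the gas phase is 19.1 kcal/mol above the minimum at the reactant end of the path, with C9-C2 at 1.79 Å (bond order 0.75).

Next we go to the top of the climb and look at the same bond there. At 52% of that stretch the energy is 27.1 kcal/mol, with C9-C2 at 2.24 Å (bond order 0.35). At 52% of that stretch the path is not yet at its end: the energy there lies 8.7 kcal/mol above the minimum at the product end of the path. The calculation gives an 18.4 kcal/mol reaction energy in electronic energy between the minima at the two ends of the path at B3LYP-D3(BJ)/def2-SVP in the gas phase.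

How high is the pass itself? The climb comes out as a barrier of 27.1 kcal/mol in electronic energy above the minimum at the reactant end of the path at B3LYP-D3(BJ)/def2-SVP in the gas phase. Beside it stands a barrier of 30.4 kcal/mol in electronic energy above the minimum at the reactant end of the path at ωB97M-V/def2-TZVP//B3LYP-D3(BJ)/def2-SVP in the gas phase. The blind forecast of 28.0 kcal/mol for the barrier in electronic energy above the minimum at the reactant end of the path at B3LYP-D3(BJ)/def2-SVP in the gas phase came out 0.9 kcal/mol too high, which counts as a hit.

Where does the transition state lie? The transition state comes at 52% of the stretch of the path in which the bonds change. As for the geometry at the top, the blind forecast that the transition state would be central does not hold: judged by how far the bond changes have come, the transition state is late.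

That leaves the shape of the path. The forecast that the path would run in one stage holds: along the path the bonds change in one stage.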